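What sits on the reacting atoms, before anything is claimed about them? The step is drawn as `[Cl:6][C:2][Cl:3].C1COC([C:1]#[CH:9])O1>>C1COC([C:1]2=[CH:9][C@:2]2([Cl:6])[Cl:3])O1`. C2 carries two chlorines, Cl3 and Cl6, and nothing else. C1 and C9 are the two ends of a triple bond: C9 bears a hydrogen, and C1 bears a five-membered ring with two oxygens, attached through the ring carbon that stands between those oxygens. The step drawn here, read from left to right, is an addition of a singlet carbene to an alkyne (a cyclopropene forms). On the right, C2 is bonded to both C1 and C9, so two bonds form, C2-C9 and C2-C1, and a three-membered ring closes, with C1 and C9 now joined by a double bond as drawn.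

A barrier for this step is always a barrier at some level, so the first thing to pin down is which level. The saddle point and the minima on both sides were optimised at B3LYP-D3(BJ)/def2-SVP; each other level here is a single point on those geometries. The level is B3LYP-D3(BJ)/def2-SVP in the gas phase and the energies are given in electronic energy, unless something else is named; a barrier is counted from the complex of the two partners.

The drawing leaves three questions open. By how much does the barrier differ from level to level? How high is it at each level? And how far apart in energy do the two ends of the path lie?

Begin with B3LYP/def2-SVP, which lacks the dispersion term: what does that term do to the barrier? At B3LYP-D3(BJ)/def2-SVP, in electronic energy, the D3(BJ) dispersion term lowers the barrier, counted from the complex of the two partners, by 1.1 kcal/mol. Next comes the change of basis set, to B3LYP-D3(BJ)/6-31G(d): what does that step do? In electronic energy in the gas phase, the change from B3LYP-D3(BJ)/def2-SVP to B3LYP-D3(BJ)/6-31G(d)//B3LYP-D3(BJ)/def2-SVP lowers the barrier, counted from the complex of the two partners, by 1.7 kcal/mol. And what does the one remaining change do to the barrier? In electronic energy in the gas phase, the change from B3LYP-D3(BJ)/def2-SVP to M06-2X/6-31G(d)//B3LYP-D3(BJ)/def2-SVP moves the barrier, counted from the complex of the two partners, by 0.5 kcal/mol, which counts as about the same.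

A shift is a difference, and the heights are still open. How high is the barrier at each of these levels, taken in the same order? On the geometries optimised at B3LYP-D3(BJ)/def2-SVP, the saddle point's and those of the minima on both sides, the barrier in electronic energy above the complex of the two partners in the gas phase comes to 2.0 kcal/mol at B3LYP-D3(BJ)/def2-SVP, 3.1 kcal/mol at B3LYP/def2-SVP, 0.3 kcal/mol at B3LYP-D3(BJ)/6-31G(d) and 2.5 kcal/mol at M06-2X/6-31G(d).

One question remains, the energy between the two ends of the path, asked in the same order of levels. The calculation arrives at a reaction energy in electronic energy between the minima at the two ends of the path at B3LYP-D3(BJ)/def2-SVP in the gas phase that comes to -67.4 kcal/mol. Next in the order stands a reaction energy in electronic energy between the minima at the two ends of the path at B3LYP/def2-SVP//B3LYP-D3(BJ)/def2-SVP in the gas phase that comes to -66.3 kcal/mol. Then comes a reaction energy in electronic energy between the minima at the two ends of the path at B3LYP-D3(BJ)/6-31G(d)//B3LYP-D3(BJ)/def2-SVP in the gas phase that comes to -67.8 kcal/mol. The sequence closes on a reaction energy in electronic energy between the minima at the two ends of the path at M06-2X/6-31G(d)//B3LYP-D3(BJ)/def2-SVP in the gas phase that comes to -73.6 kcal/mol. Outside that comparison, ωB97M-V/def2-TZVP, which benchmarks usually find more accurate, gives this step a barrier of 5.2 kcal/mol and a reaction energy of -64.2 kcal/mol on the same geometries.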